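`[N-:7]=[N+:5]=[O:1].C[C:4]#[C:3]c1ccc(F)cc1`

Two bonds have to be made, O1-C3 and N7-C4, and the drawing shows which atoms they join: `[N-:7]=[N+:5]=[O:1].C[C:4]#[C:3]c1ccc(F)cc1>>C[c:4]1[n:7][n:5][o:1][c:3]1-c1ccc(F)cc1`. As drawn, from left to right, this step is a 1,3-dipolar cycloaddition of nitrous oxide to an alkyne. The three-atom partner is `[N-:7]=[N+:5]=[O:1]`, a chain with N7 at one end carrying the formal negative charge, N5 in the middle carrying the formal positive charge, and O1 at the other end; N5-N7 and O1-N5 are both drawn as double bonds. The second partner is `C[C:4]#[C:3]c1ccc(F)cc1`, an alkyne with the triple bond C3-C4 and no hydrogen on either alkyne carbon. C3 carries a phenyl ring with a fluorine para to the alkyne, and C4 carries a methyl group. At the saddle point the reacting atoms form a ring of five atoms. The product, `C[c:4]1[n:7][n:5][o:1][c:3]1-c1ccc(F)cc1`, has a new five-membered ring made up of O1, N5, N7, C4 and C3, with the fluorophenyl ring on C3 next to O1 and the methyl group on C4 next to N7. Gas phase, electronic energies, barriers from the separated molecules; the geometries come from B3LYP-D3(BJ)/def2-SVP. This step's barrier reads 24.6 kcal/mol at B3LYP-D3(BJ)/def2-SVP and 27.7 kcal/mol at B3LYP-D3(BJ)/def2-TZVP, a move by +3.1 kcal/mol. The class's own record, 119 steps computed alike: a median move of +3.2 kcal/mol, eight of ten from +2.9 kcal/mol to +3.5 kcal/mol: this step lies inside that span. An estimate for a next step of the class computed alike: its barrier at B3LYP-D3(BJ)/def2-SVP and the class's median on top, 0.3 kcal/mol either way, for the barrier at B3LYP-D3(BJ)/def2-TZVP; eight of ten or more of the counted steps bear that out. Before anything is added, this step's two barriers stand 3.1 kcal/mol apart; with the median added the sum reads 27.8 kcal/mol and misses by 0.1 kcal/mol: within the allowance. This step is itself among the 119 steps counted.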